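The forecaster pictured a carbon group hopping from one end of a three-atom unit to the other. The starting material is `C=C(O)C(=C)C(=O)O`, and with labels it reads `C=[C:3](O)[C:9](=C)[C:8](O)=[O:7]`. C3 is the carbon that bears a hydroxyl group and a terminal methylene. It is bonded to C9, and C9 is bonded to the acid carbon C8, which carries the carbonyl oxygen O7. In the product `C=[C:9]=[C:8](O)[O:7][C:3](=C)O` the same C3 sits on O7. As drawn, C3-C9 breaks and C3-O7 forms. No hydrogen changes its place. The reacting atoms C3, C9, C8 and O7 make up a ring of four atoms at the transition state.

The forecaster reasoned that a shift through so tight a ring should be hard to bring about. It thought that the hydroxyl group and the methylene on C3 could steady some positive charge on the migrating carbon, and that the carbonyl oxygen should be a fair nucleophile. The forecaster argued that these two features would take something off the cost compared with a plain alkyl group moving over. The forecaster also judged that giving up the conjugated arrangement of the starting material for a cumulated diene bearing oxygen would be costly, so that the step should run clearly against the energy. The forecaster concluded that the transition state should therefore look like the product. It expected C3-C9 to be stretched a good way toward rupture, and it expected C3-O7 to be still somewhat beyond the length of a finished bond.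

Now to what the calculation gives, geometry before energy. The bond that has to go starts with C3-C9 measuring 1.48 Å at the reactant end of the path. The optimised saddle point has C3-C9 measuring 1.86 Å at the transition state. On this distance, the forecast of 2.15 Å for C3-C9 came out 0.29 Å too long. The new link to oxygen is the next thing to look at, and the saddle point shows C3-O7 measuring 1.55 Å. The forecast of 1.95 Å for C3-O7 came out 0.40 Å too long. For reference, the finished bond appears as C3-O7 measuring 1.36 Å at the product end of the path.

Lengths alone do not tell how much bonding is there, and the bond orders speak to that. A word on definitions: bond orders are Wiberg bond orders in the IAO basis and charges are IAO charges, at B3LYP-D3(BJ)/def2-SVP. The computed values include a bond order of 0.71 for C3-O7 at the transition state and a bond order of 0.52 for C3-C9. Around the rest of the ring the calculation finds a bond order of 1.31 for C8-C9 and a bond order of 1.23 for C8-O7. Set against the whole change that each bond has to make, C3-O7 stands at 71% of its change in bond order, and C3-C9 stands at 49% of its change in bond order. For the pair, the two forming and breaking bonds have made 60% of their change in bond order on average. Where the saddle point lies along the way: the blind forecast that the transition state would be late does not hold: this is a central transition state.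

What remains is the cost of getting there. As a convention for the energies, the level is ωB97M-V/def2-TZVP//B3LYP-D3(BJ)/def2-SVP in the gas phase and the energies are given in electronic energy, unless something else is named; a barrier is counted from the minimum at the reactant end of the path. The product end lies at a reaction energy of 46.3 kcal/mol in electronic energy between the minima at the two ends of the path at ωB97M-V/def2-TZVP//B3LYP-D3(BJ)/def2-SVP in the gas phase. Three functionals were tried on the same geometries, and the barrier in electronic energy above the minimum at the reactant end of the path in the gas phase, always with the saddle point and the minima on both sides as optimised at B3LYP-D3(BJ)/def2-SVP, comes to 85.9 kcal/mol at B3LYP-D3(BJ)/def2-SVP, 89.2 kcal/mol at M06-2X/def2-TZVP and 89.9 kcal/mol at ωB97M-V/def2-TZVP. As for the height of the climb, the blind forecast of 52.0 kcal/mol for the barrier in electronic energy above the minimum at the reactant end of the path at ωB97M-V/def2-TZVP//B3LYP-D3(BJ)/def2-SVP in the gas phase came out 37.9 kcal/mol too low.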